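Take the reacting atoms in `c1(C2CCCCC2)c2-c3c(OC[C@@H]([N:3]4CCN(C)CC4)Cn2c2c1ccc(C(=O)O)c2)cccc3.C[CH2:2][Br:8]>>C1[C@@H]([N+:3]2(CCN(CC2)C)[CH2:2]C)Cn2c(-c3c(O1)cccc3)c(C1CCCCC1)c1ccc(cc12)C(O)=O.[Br-:8]`. N3 is a ring nitrogen of the substrate and carries three carbons: two methylene groups of its own ring and a methine carbon of the neighbouring ring, whose two further carbon neighbours are both methylene groups. Across its own ring lies a second nitrogen with a methyl group on it. In the bromoethane, C2 is a methylene carbon bearing a methyl group and Br8.

The step is a displacement of halide from an alkyl halide by a tertiary amine.

N3-C2 forms and C2-Br8 breaks. In the product N3 carries four carbons and a formal positive charge, and Br8 is a bromide anion. The drawing leaves two things open. How high is the barrier for this step? And how much does that height depend on the kind of energy quoted and on where the count begins?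

Counting starts at the separate molecules, in gas-phase electronic energy, save where noted. The coordinates and energies were taken from a neural network potential, OrbMol v2.

The bare electronic energy comes first: this step has a barrier that comes to 26.7 kcal/mol in electronic energy above the isolated molecules. What happens to that figure once the vibrations enter? The barrier measured from the separated molecules rises by 14.6 kcal/mol when free energy (298 K and 1 atm, low modes treated after Grimme) takes the place of electronic energy. The step then has a barrier that comes to 41.3 kcal/mol in free energy above the separate molecules. The treatment after Grimme places the entropy of each vibration between that of a harmonic oscillator and that of a free rotor, closer to the rotor the softer the vibration, while zero-point energy and enthalpy stay harmonic. The path started from one starting conformer.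

Where else can the count begin? The two partners also form a bound pair, and that pair has an energy of its own. The same saddle point then has a barrier that comes to 35.0 kcal/mol in electronic energy above the partners' complex. Counting from the complex of the two partners instead of the separate molecules puts 8.3 kcal/mol on the electronic barrier. The last figure for this one saddle point is a barrier that comes to 35.8 kcal/mol in free energy above the partners' complex. The potential stands in for ωB97M-V with def2-TZVPD.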